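Which carbon of an unsymmetrical alkyne ends up bonded to the oxygen of a sulfine when the two close a ring? The case at hand pairs the sulfine `C/[C:5](C(=O)C(F)(F)F)=[S+:4]\[O-:1]` with the alkyne `C[C:8]#[C:7]CC#N`. In the sulfine, C5 carries a methyl group and a trifluoroacetyl group and stands double-bonded to S4; S4 bears a formal positive charge, and O1, attached to S4, bears a formal negative one. The chain of C5, S4 and O1 offers two ends, one carbon and one oxygen. In the alkyne, a triple bond joins C7 and C8; C8 carries a methyl group and C7 a cyanomethyl group. The substituents tell the two alkyne carbons apart, and the two ends of the sulfine can meet them in two ways. Each way adds the two alkyne carbons to the three atoms of the chain and gives a ring of five atoms in which sulfur and oxygen are neighbours.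

Path 1 joins C5 to C8 and O1 to C7: `C/[C:5](C(=O)C(F)(F)F)=[S+:4]\[O-:1].C[C:8]#[C:7]CC#N>>C[C@:5]1(C(=O)C(F)(F)F)[S:4][O:1][C:7](CC#N)=[C:8]1C`. Path 1: this sulfine has two forms, and this step starts from the one with the larger group on carbon across from the oxygen; its barrier and reaction energy count from that form alone. The product `C[C:8]1=[C:7](CC#N)[O:1][S:4][C@:5]1(C)C(=O)C(F)(F)F` has the cyanomethyl group on the ring carbon bonded to O1 and the methyl group on the ring carbon bonded to C5. Path 2 joins C5 to C7 and O1 to C8: `C/[C:5](C(=O)C(F)(F)F)=[S+:4]\[O-:1].C[C:8]#[C:7]CC#N>>C[C@:5]1(C(=O)C(F)(F)F)[S:4][O:1][C:8](C)=[C:7]1CC#N`. Path 2: this sulfine has two forms, and this step starts from the one with the larger group on carbon across from the oxygen; its barrier and reaction energy count from that form alone. In the product `C[C:8]1=[C:7](CC#N)[C@@:5](C)(C(=O)C(F)(F)F)[S:4][O:1]1`, the cyanomethyl group stands on the ring carbon bonded to C5 and the methyl group on the ring carbon bonded to O1. On either path two bonds form, one between carbon atoms and one between carbon and oxygen. C5-S4 drops to a single bond, and the triple bond between the alkyne carbons drops to a double bond. The fork lies in the pairing of the ends.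

Length and bond order can both follow a forming bond, and by bond order is meant the Wiberg bond order in the IAO basis, at B3LYP-D3(BJ)/def2-SVP. Three questions stand open. How far have the new bonds come at each transition state? What barrier does each path show? And what does each ring product come to in reaction energy?

In both transition states the reacting atoms form a ring of five atoms, and the carbonyl group on C5 that takes no part is s-cis: its oxygen lies on the same side of its bond to C5 as the double bond C5-S4. The forming bonds of the one pairing come out with C5-C8 at 2.23 Å and O1-C7 at 2.10 Å at the transition state of path 1. In bond order, C5-C8 has made 34% of its change in bond order, and O1-C7 has made 30% of its change in bond order. The forming bonds of the rival pairing come out with C5-C7 at 2.19 Å and O1-C8 at 2.18 Å at the transition state of path 2. In bond order, C5-C7 has made 35% of its change in bond order, and O1-C8 has made 27% of its change in bond order.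

Both structures can now be set against the starting molecules. The level is ωB97M-V/def2-TZVP//B3LYP-D3(BJ)/def2-SVP in the gas phase, the energies are given in electronic energy and a barrier is counted from the separated molecules, unless something else is named. Side by side, the barrier in electronic energy above the separated molecules at ωB97M-V/def2-TZVP//B3LYP-D3(BJ)/def2-SVP in the gas phase on path 2, 24.4 kcal/mol, and that on path 1, 24.4 kcal/mol, are about the same. As a gap, the barrier in electronic energy above the separated molecules at ωB97M-V/def2-TZVP//B3LYP-D3(BJ)/def2-SVP in the gas phase of path 1 and that of path 2 lie 0.0 kcal/mol apart, which counts as about the same. Path 2 and path 1 lie too close to name a winner.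

Where on the way to the ring does each transition state stand? The transition state is early in both paths. The two ring products differ in which carbon carries which group, and their energies come next. The reaction energy in electronic energy between the separate, relaxed molecules of the two sides at ωB97M-V/def2-TZVP//B3LYP-D3(BJ)/def2-SVP in the gas phase on path 2, -52.7 kcal/mol, is lower than that on path 1, -50.3 kcal/mol. For the method behind the geometries, the barrier in electronic energy above the separated molecules at B3LYP-D3(BJ)/def2-SVP in the gas phase on path 2, 13.9 kcal/mol, and that on path 1, 14.1 kcal/mol, are about the same.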